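`C[C:6]1(C)[CH2:3][CH:9]=[N:7]1`

The one bond that has to break is C3-C6, in `C[C:6]1(C)[CH2:3][CH:9]=[N:7]1>>C[C:6](C)=[N:7][CH:9]=[CH2:3]`. No bond is drawn as forming. The reactant is a four-membered ring. Going round it, C6 is joined to C3, C3 to C9, C9 to N7 and N7 back to C6. C6 carries two methyl groups, C3 is a methylene group, and C9 bears one hydrogen. With C3-C6 broken, the remaining links change in the drawing: C3-C9 rises to a double bond, N7-C6 rises to a double bond, and C9-N7 drops to a single bond. The product is an open chain in which C6 keeps both methyl groups and C3 is a methylene end.

As drawn, from left to right, this step is a four-electron ring opening of a 1-azetine.

How long is C3-C6 at the saddle point? The path opens with C3-C6 at 1.57 Å at the reactant end of the path and passes through C3-C6 at 2.17 Å at the transition state. The charges are IAO charges and the bond orders are of Wiberg's kind, in the IAO basis, at B3LYP-D3(BJ)/def2-SVP. How far has that bond come in bond order? C3-C6 has made 48% of its change in bond order at the transition state, with a bond order of 0.52 for C3-C6. The other three bonds stand at a bond order of 1.34 for C3-C9, a bond order of 1.30 for N7-C6 and a bond order of 1.60 for C9-N7. Where between reactant and product does this point lie? The saddle point is central. Does an intermediate interrupt the way? The path runs in one stage.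

Does charge move between the two ends of the breaking bond? C3 carries -0.30 e on C3 at the reactant end of the path and -0.39 e on C3 at the transition state. C6 carries 0.17 e on C6 at the reactant end of the path and 0.22 e on C6 at the transition state.

How much energy does the passage cost? Barriers are counted from the reactant at its lowest located minimum; unless something else is named they are given in electronic energy, in the gas phase, at ωB97M-V/def2-TZVP//B3LYP-D3(BJ)/def2-SVP. The calculation gives a barrier of 38.3 kcal/mol in electronic energy above the reactant at its lowest located minimum at ωB97M-V/def2-TZVP//B3LYP-D3(BJ)/def2-SVP in the gas phase. Does a continuum medium alter the climb? Going from the gas phase to the SMD (solvation model based on density) continuum model of acetonitrile at B3LYP-D3(BJ)/def2-SVP, in electronic energy, moves the barrier, counted from the reactant at its lowest located minimum, by 0.9 kcal/mol, which counts as about the same. Where does the step end? The product side comes out with a reaction energy in electronic energy between the separate, relaxed molecules of the two sides at ωB97M-V/def2-TZVP//B3LYP-D3(BJ)/def2-SVP in the gas phase that comes to -4.4 kcal/mol.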